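Which bonds are new, and which are altered, when the azide and the sulfonyl cyanide of `O=[N+]([O-])c1cccc([N:1]=[N+:6]=[N-:8])c1.CS(=O)(=O)[C:4]#[N:7]>>CS(=O)(=O)[c:4]1[n:1](-c2cccc([N+](=O)[O-])c2)[n:6][n:8][n:7]1` combine to give a tetrazole?

On the azide side, `[N-:8]=[N+:6]=[N:1]c1cccc([N+](=O)[O-])c1`, N1 is the nitrogen bonded to a benzene ring, and that ring carries a nitro group meta to N1. N1 is joined to N6, and N6 to the terminal nitrogen N8; the drawing places a formal positive charge on N6 and a formal negative charge on N8. On the other side, `CS(=O)(=O)[C:4]#[N:7]`, C4 carries a methylsulfonyl group through its sulfur atom and is joined by a triple bond to N7, which bears no further group.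

As drawn, from left to right, this step is a 1,3-dipolar cycloaddition of an organic azide to a cyano group.

The product `CS(=O)(=O)[c:4]1[n:7][n:8][n:6][n:1]1-c1cccc([N+](=O)[O-])c1` is a five-membered ring of four nitrogen atoms and one carbon atom. Two bonds are new on the product side: N1-C4 forms between the nitrogen that bears the aryl ring and the carbon that bears the sulfonyl group, and N8-N7 forms between the two terminal nitrogens of the reactants. The drawing shows no connection between atoms as gone. C4-N7, a triple bond in the cyano group, is a ring bond in the product, and N1-N6 and N6-N8, drawn as double bonds in the azide chain, are ring bonds as well. The nitrophenyl ring and the methylsulfonyl group stand on neighbouring ring atoms, N1 and C4. N6 and N8 carry no formal charge in the product.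

By reaction energy is meant the difference between the separate, relaxed molecules of the two sides; both levels are run on one set of geometries, from B3LYP-D3(BJ)/def2-SVP; the energies are electronic, in the gas phase. For this step the calculation gives a reaction energy of -33.0 kcal/mol at M06-2X/def2-TZVP and of -36.2 kcal/mol at ωB97M-V/def2-TZVP; that is a shift of -3.2 kcal/mol. Within the class, over 31 counted steps, the same change of level shifts the reaction energy by -3.2 kcal/mol in the median, by -4.2 kcal/mol to -2.4 kcal/mol in eight of ten; this step, one of those counted, lies inside that span. As to a further step of the class, the estimate of the reaction energy at ωB97M-V/def2-TZVP is the value at M06-2X/def2-TZVP less 3.2 kcal/mol, usually to within 1.0 kcal/mol, as far as that span reaches from the median; such a margin covers the move from one level to the other and says nothing of the error left at the second. Worked on this step, -33.0 kcal/mol less 3.2 kcal/mol makes -36.2 kcal/mol: the value at ωB97M-V/def2-TZVP, to the tenth; taken over unchanged, the value at M06-2X/def2-TZVP would lie 3.2 kcal/mol from the one at ωB97M-V/def2-TZVP.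

How often such an estimate holds was counted on some computed cases of the class; for further cases it may hold less often.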